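`CC/[CH:2]=[N+:3](/C)[O-:7].NC(=O)[CH:1]=[CH2:9]>>CC[C@H:2]1[N:3](C)[O:7][C@@H:1](C(N)=O)[CH2:9]1`

`C/[CH:2]=[N+:3](/C)[O-:7].NC(=O)[CH:1]=[CH2:9]>>C[C@H:2]1[N:3](C)[O:7][C@@H:1](C(N)=O)[CH2:9]1`

Read from left to right, both reactions drawn here are of one class: each is a 1,3-dipolar cycloaddition of a nitrone to an alkene.

In both reactions the alkene is acrylamide, whose double bond joins C1, the carbon that carries the carbamoyl group, to the terminal methylene carbon C9. The nitrone in each has a double bond between C2 and N3; N3 bears a formal positive charge and a methyl group, and O7, bonded to N3, bears a formal negative charge. Two bonds form, C2-C9 and O7-C1, and no bond is drawn as breaking outright: C2-N3 drops to a single bond, and C9-C1 drops to a single bond. The formal charges on N3 and O7 are gone in the products.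

The one group that is changed stands on C2. The ethyl member has an ethyl group there, and the methyl member has a methyl group. C2 is itself a reacting atom, one that gains a bond, so the varied group sits directly on the reacting centre. Each product is an isoxazolidine, a saturated five-membered ring running O7, N3, C2, C9, C1. Its nitrogen keeps the methyl group, C1 keeps the carbamoyl group, and C2 keeps the ethyl or methyl group of its member.

The numbers compared are barriers at B3LYP-D3(BJ)/def2-SVP in the gas phase; each structure is optimised at B3LYP-D3(BJ)/def2-SVP, and the harmonic frequencies are computed on it at the same level; either member's barrier starts from the separated molecules; gaps of 1.0 kcal/mol or less are left uncalled; a free energy here means 298.15 K and an ideal gas at 1 atm for every molecule; two freely moving molecules have become one body at the saddle point, which trades translation and rotation for vibration, and the free energy counts this trade where the electronic energy does not.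

The barriers in electronic energy are 2.6 kcal/mol for the ethyl member and 3.0 kcal/mol for the methyl member; with 0.4 kcal/mol between the two, the barriers are too close to call.

For the ethyl member the barrier in free energy is 17.7 kcal/mol, for the methyl member it is 18.8 kcal/mol: the two lie 1.1 kcal/mol apart, and the ethyl member has the lower barrier.

The barriers move by +15.1 kcal/mol for the ethyl member and by +15.8 kcal/mol for the methyl member between electronic energy and free energy; the gap between the two, counted as the methyl member's barrier less the ethyl member's, changes from +0.4 kcal/mol to +1.1 kcal/mol, by 0.7 kcal/mol.

With 161 pairs of 208 reactions of this class counted, barriers move by 14.5 kcal/mol in the median, gaps by 0.5 kcal/mol, each taken without its sign; in eight of ten pairs the gap moves by 0.8 kcal/mol at most; 97 of the pairs have a gap that is called in electronic energy: in free energy the order is kept in 80 of these, turned round in none and too close to call in 17; the count takes in this pair too.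

Where a further pair of the class comes in, the gap in electronic energy carries over to free energy as it is, within 0.8 kcal/mol in eight cases of ten; a single barrier is another matter: its median move, 14.5 kcal/mol, is at least twice the gap's, 0.5 kcal/mol; how true the harmonic treatment is lies outside these numbers.

Here the gap moves by 0.7 kcal/mol, which is within the allowance of 0.8 kcal/mol; the order of the two is too close to call in electronic energy and called in free energy, with the ethyl member the lower.

How often such an estimate holds was counted on some computed cases of the class; for further cases it may hold less often.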